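`CC(=O)[CH:6]=[N+:3]=[N-:4].COC(OC)[C:9](C)=[CH2:7]`

Notes to self on one saddle point and the several numbers it carries. Look at the drawing first. C6, the diazo carbon, holds an acetyl group and one hydrogen and is bonded to N3, with N4 at the end of the chain; N3 carries the formal plus charge and N4 the formal minus. In the alkene, C9 holds a methyl group and a carbon with two methoxy groups, while C7 is the bare methylene end. The step as drawn: `CC(=O)[CH:6]=[N+:3]=[N-:4].COC(OC)[C:9](C)=[CH2:7]>>COC(OC)[C@@:9]1(C)[C@H:6](C(C)=O)[N:3]=[N:4][CH2:7]1`. The step drawn here, read from left to right, is a 1,3-dipolar cycloaddition of a diazo compound to an alkene.

Two bonds form, C6-C9 and N4-C7, so the acetyl-bearing carbon meets the substituted alkene carbon and the end nitrogen meets the methylene end. C9-C7 drops to a single bond, and so does C6-N3. The product holds a ring of five atoms: C9, C6, N3, N4 and C7. The transition state is s-cis: the acetyl oxygen is on the same side of its bond to C6 as the double bond C6-N3.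

Now the open questions. How high is the climb to this saddle point? From where is it counted? What happens to the number on the same geometries at other levels? And where does the step end?

Convention for these notes: energies are given in electronic energy at ωB97M-V/def2-TZVP//B3LYP-D3(BJ)/def2-SVP in the gas phase and a barrier is counted from the separated molecules, unless something else is named. For this saddle point the calculation arrives at a barrier that comes to 21.2 kcal/mol in electronic energy above the separated molecules at ωB97M-V/def2-TZVP//B3LYP-D3(BJ)/def2-SVP in the gas phase.

The two partners also form a complex, and that minimum is a second starting point for the count. The same saddle point carries a barrier that comes to 25.8 kcal/mol in electronic energy above the complex of the two partners at ωB97M-V/def2-TZVP//B3LYP-D3(BJ)/def2-SVP in the gas phase. How far apart do the two zeros lie on the geometry's own level? Counted from the complex of the two partners the barrier in electronic energy at B3LYP-D3(BJ)/def2-SVP in the gas phase is 6.6 kcal/mol higher than counted from the separated molecules. The depth of the complex is no sharp number here: in a double-zeta basis close partners borrow each other's basis functions, and that lowers both the complex and the transition state by a few kcal/mol against the separated molecules.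

Next, keep the structures fixed and change only the level. Side by side, the barrier in electronic energy above the separated molecules in the gas phase, always with the saddle point and the minima on both sides as optimised at B3LYP-D3(BJ)/def2-SVP, comes to 15.7 kcal/mol at B3LYP-D3(BJ)/def2-SVP, 25.5 kcal/mol at B3LYP/6-31G(d), 19.4 kcal/mol at M06-2X/6-311+G(d,p), 15.2 kcal/mol at PBE0-D3(BJ)/def2-SVP and 21.2 kcal/mol at ωB97M-V/def2-TZVP.

Each of these can also be read as a shift against the level that produced the geometries, so I go through them one at a time. To begin, in electronic energy in the gas phase, the change from B3LYP-D3(BJ)/def2-SVP to B3LYP/6-31G(d)//B3LYP-D3(BJ)/def2-SVP raises the barrier, counted from the separated molecules, by 9.8 kcal/mol. Next in line, in electronic energy in the gas phase, the change from B3LYP-D3(BJ)/def2-SVP to M06-2X/6-311+G(d,p)//B3LYP-D3(BJ)/def2-SVP raises the barrier, counted from the separated molecules, by 3.7 kcal/mol. And for the last comparison, in electronic energy in the gas phase, the change from B3LYP-D3(BJ)/def2-SVP to PBE0-D3(BJ)/def2-SVP//B3LYP-D3(BJ)/def2-SVP moves the barrier, counted from the separated molecules, by 0.5 kcal/mol: the two values count as about the same.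

That leaves the far end of the path, the ring `COC(OC)[C@]1(C)CN=N[C@H]1C(C)=O`. The step has a reaction energy of -15.1 kcal/mol in electronic energy between the minima at the two ends of the path at B3LYP-D3(BJ)/def2-SVP in the gas phase. It also has a reaction energy of -21.8 kcal/mol in electronic energy between the minima at the two ends of the path at ωB97M-V/def2-TZVP//B3LYP-D3(BJ)/def2-SVP in the gas phase.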